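`C[c:5]1[n:10][cH:1][cH:6][n:7][n:4]1.CS/[CH:2]=[CH:9]/C`

The question is how high the barrier lies, how long the two forming bonds are at the transition state, and where that transition state stands on the path when C5 bonds to C2 and C6 bonds to C9. The forecaster thought of a cycloaddition in which an electron-poor nitrogen ring would act as the diene and an electron-rich alkene as the dienophile. Partner A is `C[c:5]1[n:10][cH:1][cH:6][n:7][n:4]1`, which bears C1, N4, C5, C6, N7 and N10, and partner B is `C/[CH:9]=[CH:2]/SC`, which bears C2 and C9. As drawn, C5 carries a methyl group and lies between N4 and N10, while C6 lies between C1 and N7. C2 carries the sulfur atom with its methyl group, and C9 carries the other methyl group. The two new bonds are C5-C2 and C6-C9.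

The forecaster reasoned that two neighbouring nitrogens should make C5 the more electron-poor ring carbon. It reasoned that the sulfur group should donate into the double bond and make C9 the nucleophilic end. It thought that C2 should then be the more electron-poor alkene carbon. The forecaster concluded that joining C2 to C5 and C9 to C6 would be the electronically mismatched orientation. It also expected the methyl group on C5 and the sulfur group on C2 to make that contact difficult to close. The forecaster expected C6-C9 to be the shorter of the two contacts at the transition state and C5-C2 the longer one. The forecaster argued that the barrier should lie above that of a well-matched cycloaddition of this kind. It reasoned that the ring would sacrifice its conjugation and that an alkene with a group on each carbon would be hindered. It thought that the orientation would also fail to align the two partners electronically. The forecaster pictured forming bonds only partly developed in a ring already substantially distorted. The forecaster concluded that the transition state should be central.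

Now the saddle point. The path runs in one stage, and the saddle point shows a single imaginary frequency of 516i cm-1. At C2, the optimised structure has C5-C2 at 2.28 Å at the transition state. The forecast of 2.50 Å for C5-C2 is 0.22 Å longer than the calculated value. At C6, the computed structure has C6-C9 at 2.02 Å. The forecast of 2.12 Å for C6-C9 is 0.10 Å longer than the calculated value and counts as a hit. For comparison, the finished adduct holds C5-C2 at 1.57 Å at the product end of the path and C6-C9 at 1.56 Å.

The next question is one of bonding. By bond order is meant the Wiberg bond order in the IAO basis, by charge the IAO charge, at B3LYP-D3(BJ)/def2-SVP. The two new bonds stand with a bond order of 0.33 for C5-C2 at the transition state and a bond order of 0.47 for C6-C9. Inside the ring of partner A, the calculation places a bond order of 1.63 for N4-N7 and a bond order of 1.63 for N10-C1. Three further ring bonds show a bond order of 1.22 for C5-N4, a bond order of 1.19 for N7-C6 and a bond order of 1.22 for C5-N10. The ring closes its count with a bond order of 1.18 for C1-C6, and the alkene of partner B shows a bond order of 1.39 for C2-C9. For the motion across the saddle point, of the stretching of the two forming bonds in the imaginary mode, C5-C2 makes up 32%, and of the stretching of the two forming bonds in the imaginary mode, C6-C9 makes up 68%. Expressed as progress, C5-C2 stands at 35% of its change in bond order at the transition state, and C6-C9 stands at 51% of its change in bond order. The two forming bonds have made 43% of their change in bond order on average. On the position of the transition state along the path, the blind forecast that the transition state would be central holds: the transition state is central.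

Which way does charge move between the partners at this point? Partner B has given up 0.14 e of charge at the transition state, and partner A has taken up 0.14 e of charge at the transition state. The frontier orbitals belong to the same question. Partner A has the HOMO of partner A at -6.4 eV at B3LYP-D3(BJ)/def2-SVP and the LUMO of partner A at -2.1 eV at B3LYP-D3(BJ)/def2-SVP. Partner B has the HOMO of partner B at -5.6 eV at B3LYP-D3(BJ)/def2-SVP and the LUMO of partner B at 0.5 eV at B3LYP-D3(BJ)/def2-SVP. Setting each occupied orbital against the empty orbital of the other partner, the gap from the HOMO of partner B to the LUMO of partner A at B3LYP-D3(BJ)/def2-SVP, 3.5 eV, is smaller than the gap from the HOMO of partner A to the LUMO of partner B at B3LYP-D3(BJ)/def2-SVP, 6.9 eV.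

Energies come last. For all of them, energies are given in electronic energy at ωB97M-V/def2-TZVP//B3LYP-D3(BJ)/def2-SVP in the gas phase, unless something else is named, and a barrier is counted from the separated molecules. The finished step has a -15.9 kcal/mol reaction energy in electronic energy between the separate, relaxed molecules of the two sides at ωB97M-V/def2-TZVP//B3LYP-D3(BJ)/def2-SVP in the gas phase. What does reaching the saddle point cost? The electronic distortion energy of partner B at B3LYP-D3(BJ)/def2-SVP in the gas phase, 19.1 kcal/mol, is smaller than that of partner A, 24.5 kcal/mol. The 24.5 kcal/mol of electronic energy to distort partner A, the 19.1 kcal/mol of electronic energy to distort partner B and the electronic interaction energy of -24.7 kcal/mol between them add up to the barrier of 18.9 kcal/mol in electronic energy above the separated molecules at B3LYP-D3(BJ)/def2-SVP in the gas phase. Now the height of the barrier across the methods. Keeping the structures of the saddle point and of the minima on both sides as B3LYP-D3(BJ)/def2-SVP gave them, the barrier in electronic energy above the separated molecules in the gas phase is 18.9 kcal/mol at B3LYP-D3(BJ)/def2-SVP, 31.8 kcal/mol at B3LYP/6-31G(d), 19.1 kcal/mol at B3LYP-D3(BJ)/6-31G(d), 15.7 kcal/mol at PBE0-D3(BJ)/def2-SVP and 24.5 kcal/mol at ωB97M-V/def2-TZVP. The blind forecast of 28.0 kcal/mol for the barrier in electronic energy above the separated molecules at ωB97M-V/def2-TZVP//B3LYP-D3(BJ)/def2-SVP in the gas phase lies 3.5 kcal/mol over the calculated value.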